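How far does the barrier of this step depend on the calculation behind it, and what can I carry over to a next step of its kind?

Start with what is drawn, and with the groups on and next to the reacting atoms: `C[O:9][CH:8](N)[CH2:5][N:3](C)O>>C[O:9][CH2:5][CH:8](N)[N:3](C)O`. What changes in this step is this: a carbon-nitrogen bond forms, a carbon-oxygen bond forms, a carbon-nitrogen bond breaks and a carbon-oxygen bond breaks; the class of this step holds steps that start from one molecule, taken from two public data sets and computed anew, that share one pattern of such changes with it. In the steps of one class the same bonds change and the same ones share an atom; the members have at most 10 non-hydrogen atoms.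

The reactant is an uncharged open chain with no ring in it. C8 carries one hydrogen and two heteroatoms: the methoxy oxygen O9 and an amino group with its own two hydrogens. Next to it stands C5, a methylene carbon, and C5 holds N3. That nitrogen has three neighbours: C5, a methyl group and a hydroxyl group. O9 has a methyl group as well. Four bonds change among these atoms. C8-O9 breaks and C5-N3 breaks; C8-N3 forms and C5-O9 forms. At the saddle point C8, O9, C5 and N3 make up a ring of four atoms. The product is an isomer of the reactant, new in its two bonds: C5 is now a methylene carbon bearing the methoxy oxygen, and C8 now bears N3 beside its amino group and its hydrogen, with two nitrogens on one carbon.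

On geometries from B3LYP-D3(BJ)/def2-SVP throughout: electronic energies in the gas phase, with barriers from the minimum at the reactant end of the path. At M06-2X/def2-TZVP this step's barrier is 89.5 kcal/mol, at ωB97M-V/def2-TZVP 86.4 kcal/mol: a move by -3.1 kcal/mol. Its class, 107 steps computed alike, has a median of -2.1 kcal/mol for that change, with eight of ten from -3.6 kcal/mol to -0.8 kcal/mol: this step lies inside that span. What carries over to a next step computed alike is the barrier at M06-2X/def2-TZVP plus the class's median, with an allowance of 1.5 kcal/mol, as an estimate of the barrier at ωB97M-V/def2-TZVP: it held in eight of ten or more of these steps. Left as it stands, this step's 89.5 kcal/mol at M06-2X/def2-TZVP lies 3.1 kcal/mol from its barrier at ωB97M-V/def2-TZVP; once the median is added the distance is 1.0 kcal/mol (the sum: 87.4 kcal/mol): within the allowance. This step belongs to the 107 steps counted.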